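The bonds that have to be made and broken are read from the labelled reaction `CC(=O)O/[C:4](=[CH:1]/[C:8](C)=[O:5])[CH3:3]>>CC(=O)O[C:4](/[CH:1]=[C:8](/C)[OH:5])=[CH2:3]`. The step drawn here, read from left to right, is a [1,5] sigmatropic shift of hydrogen from a methyl group, cis to the carbonyl group, to the oxygen of an enone or enal, giving a dienol. On the left stands an enol acetate that is also an enone, built on a chain of five carbons with its carbonyl group at C8 and O5 and its carbon-carbon double bond between C4 and C1. On the right stands a dienol on that chain of five carbons, still an enol acetate, with a methylene end at C3 and a hydroxyl group on C8. H3-O5 forms, and H3-C3 breaks. C3-C4 rises to a double bond, and C1-C8 rises to a double bond. C4-C1 drops to a single bond, and C8-O5 drops to a single bond. C4 bears the acetoxy group through its ester oxygen, C8 bears a methyl group, and C1 bears one hydrogen. As drawn on the left, C3 stands cis to C8 across C4-C1. As drawn on the right, O5 stands cis to C4 across C1-C8. The two reaction energies told here are taken between the reactant and the product, each at its lowest located minimum, as the product side's energy less the reactant side's; geometries, harmonic frequencies and energies are all computed at B3LYP-D3(BJ)/def2-SVP in the gas phase; the class is one in which one molecule becomes another. In electronic energy the reaction energy is 9.4 kcal/mol, with zero-point energy 10.2 kcal/mol: this step's correction comes to +0.8 kcal/mol. The correction is a change in zero-point energy, the energy that every vibration keeps even at absolute zero: as many molecules leave as entered, and what changes is how stiff the vibrations are. Across all classes, over 14,077 computed steps in which one molecule becomes another (none larger than 26 non-hydrogen atoms), around a median of 0.0 kcal/mol, four in five of the corrections lie from -0.9 kcal/mol to +1.8 kcal/mol; a step of an unknown class can go by its electronic reaction energy alone, give or take 1.8 kcal/mol. Counting this class alone, 153 steps give a median correction of +0.8 kcal/mol, four in five between +0.5 kcal/mol and +1.0 kcal/mol; this step's own correction lies inside that range. The class's rule gives a further step's reaction energy with zero-point energy as its electronic reaction energy plus 0.8 kcal/mol, give or take 0.3 kcal/mol (how far that range reaches from its median); the margins told here describe the correction's spread, not the reaction energy's accuracy. This step by the coarser rule: 9.4 kcal/mol unchanged, against 10.2 kcal/mol from the calculation, a gap of 0.8 kcal/mol, inside that rule's margin of 1.8 kcal/mol. The class's rule on this step: 9.4 kcal/mol plus 0.8 kcal/mol gives 10.2 kcal/mol, which is the computed value to the tenth; of the two the class's rule lands nearer.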